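`C1CC1[N+:9](=[CH2:8])[O-:2].Fc1ccccc1[C:6]#[CH:7]`

Let us begin with the ring of reacting atoms, five of them at the saddle point: O2, N9, C8, C7 and C6. We write the whole step on the board: `C1CC1[N+:9](=[CH2:8])[O-:2].Fc1ccccc1[C:6]#[CH:7]>>Fc1ccccc1[C:6]1=[CH:7][CH2:8][N:9](C2CC2)[O:2]1`.

On the left, `[CH2:8]=[N+:9]([O-:2])C1CC1` carries a cyclopropyl group on N9, with the methylene end C8 doubly bonded to N9. O2 bears a formal negative charge and N9 a formal positive one. Its partner `[CH:7]#[C:6]c1ccccc1F` has the terminal carbon C7 triple-bonded to C6, and C6 carries the fluorophenyl ring. The step drawn here, read from left to right, is a 1,3-dipolar cycloaddition of a nitrone to an alkyne. Reading across to `Fc1ccccc1[C:6]1=[CH:7][CH2:8][N:9](C2CC2)[O:2]1`, we find two new bonds: C8-C7 forms and O2-C6 forms. C8-N9 drops to a single bond, and C7-C6 stands as a double bond on the right.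

We locate the saddle point and the minima on both sides at B3LYP-D3(BJ)/def2-SVP, in the gas phase. Those structures stay fixed from here on, and each further level is a single point on them. There are two such levels to put on the board. What does each one do to the barrier? How high is the barrier at each level? And what becomes of the reaction energy? Unless something else is named, barriers are counted from the separated molecules and given in electronic energy, in the gas phase, at B3LYP-D3(BJ)/def2-SVP.

We take the shifts before the barriers, starting with the level that keeps the basis set of the geometry's level. Going from B3LYP-D3(BJ)/def2-SVP to B3LYP/def2-SVP//B3LYP-D3(BJ)/def2-SVP, in electronic energy in the gas phase, raises the barrier, counted from the separated molecules, by 6.8 kcal/mol. Then we turn to the level with the other basis set, where going from B3LYP-D3(BJ)/def2-SVP to B3LYP/6-31G(d)//B3LYP-D3(BJ)/def2-SVP, in electronic energy in the gas phase, raises the barrier, counted from the separated molecules, by 5.9 kcal/mol (this shift includes the effect of dropping the dispersion correction).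

Now the barriers themselves, in the same order. For the optimised structures, the calculation gives a 6.1 kcal/mol barrier above the separated molecules, in electronic energy at B3LYP-D3(BJ)/def2-SVP in the gas phase. The first single point comes out at a 12.9 kcal/mol barrier above the separated molecules, in electronic energy at B3LYP/def2-SVP//B3LYP-D3(BJ)/def2-SVP in the gas phase. The second single point stands at a 12.0 kcal/mol barrier above the separated molecules, in electronic energy at B3LYP/6-31G(d)//B3LYP-D3(BJ)/def2-SVP in the gas phase.

We move to the far end of the path and set the product against the two starting molecules. Here the optimised structures give a -52.3 kcal/mol reaction energy between the separate, relaxed molecules of the two sides, in electronic energy at B3LYP-D3(BJ)/def2-SVP in the gas phase. The first single-point level has a -46.4 kcal/mol reaction energy between the separate, relaxed molecules of the two sides, in electronic energy at B3LYP/def2-SVP//B3LYP-D3(BJ)/def2-SVP in the gas phase. On the last line of the board we write a -48.5 kcal/mol reaction energy between the separate, relaxed molecules of the two sides, in electronic energy at B3LYP/6-31G(d)//B3LYP-D3(BJ)/def2-SVP in the gas phase. Outside that comparison, ωB97M-V/def2-TZVP, which benchmarks usually find more accurate, gives this step a barrier of 13.1 kcal/mol on the same geometries. ωB97M-V/def2-TZVP also gives this step a reaction energy of -53.1 kcal/mol, though it may overshoot there.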